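In `C/[N:8]=[C:3](\c1ccco1)[O:5][c:1]1ccccc1>>C[N:8]([C:3](c1ccco1)=[O:5])[c:1]1ccccc1`, the left side carries a methyl group on N8, a furan ring on C3 and a phenyl ring whose carbon C1 is bonded to O5. C3 stands between O5 and N8, double-bonded to N8. On the right side, N8 still bears the methyl group and C3 still bears the furan ring, but C1 is now bonded to N8. The new bond C1-N8 forms and C1-O5 breaks, so the phenyl ring passes from O5 to N8. Meanwhile C3-N8 drops to a single bond and O5-C3 rises to a double bond. The step drawn here, read from left to right, is a Chapman rearrangement.

The saddle point and the minima on both sides were optimised at B3LYP-D3(BJ)/def2-SVP, and each other level named below is a single point on those geometries. How high is the barrier for this passage of the phenyl ring? What does the reaction energy come to? And how far do these numbers differ from level to level? Energies are given in electronic energy at B3LYP-D3(BJ)/def2-SVP in the gas phase, unless something else is named, and a barrier is counted from the reactant at its lowest located minimum.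

The level of the geometries gives a barrier in electronic energy above the reactant at its lowest located minimum at B3LYP-D3(BJ)/def2-SVP in the gas phase that comes to 40.2 kcal/mol. For the whole step it gives a reaction energy in electronic energy between the separate, relaxed molecules of the two sides at B3LYP-D3(BJ)/def2-SVP in the gas phase that comes to -20.6 kcal/mol.

The first single point keeps the basis set of the geometries and changes the functional. It gives a barrier in electronic energy above the reactant at its lowest located minimum at ωB97X-D/def2-SVP//B3LYP-D3(BJ)/def2-SVP in the gas phase that comes to 41.0 kcal/mol. The whole step here comes out with a reaction energy in electronic energy between the separate, relaxed molecules of the two sides at ωB97X-D/def2-SVP//B3LYP-D3(BJ)/def2-SVP in the gas phase that comes to -22.2 kcal/mol. Set against B3LYP-D3(BJ)/def2-SVP, ωB97X-D/def2-SVP//B3LYP-D3(BJ)/def2-SVP moves the barrier, counted from the reactant at its lowest located minimum, by 0.8 kcal/mol, which counts as about the same, both in electronic energy in the gas phase.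

The second single point changes both functional and basis set. Its result for the saddle point is a barrier in electronic energy above the reactant at its lowest located minimum at M06-2X/6-31G(d)//B3LYP-D3(BJ)/def2-SVP in the gas phase that comes to 44.3 kcal/mol. For the whole step the calculation gives a reaction energy in electronic energy between the separate, relaxed molecules of the two sides at M06-2X/6-31G(d)//B3LYP-D3(BJ)/def2-SVP in the gas phase that comes to -18.1 kcal/mol. Set against B3LYP-D3(BJ)/def2-SVP, M06-2X/6-31G(d)//B3LYP-D3(BJ)/def2-SVP raises the barrier, counted from the reactant at its lowest located minimum, by 4.2 kcal/mol, both in electronic energy in the gas phase.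

The third single point again changes both. Its result for the saddle point is a barrier in electronic energy above the reactant at its lowest located minimum at PBE0-D3(BJ)/def2-TZVP//B3LYP-D3(BJ)/def2-SVP in the gas phase that comes to 38.0 kcal/mol. The whole step comes out with a reaction energy in electronic energy between the separate, relaxed molecules of the two sides at PBE0-D3(BJ)/def2-TZVP//B3LYP-D3(BJ)/def2-SVP in the gas phase that comes to -20.5 kcal/mol. Set against B3LYP-D3(BJ)/def2-SVP, PBE0-D3(BJ)/def2-TZVP//B3LYP-D3(BJ)/def2-SVP lowers the barrier, counted from the reactant at its lowest located minimum, by 2.1 kcal/mol, both in electronic energy in the gas phase.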